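Start at the reactant end, where nothing has been joined yet and the drawing is the one thing to trust. The reaction as drawn is `O=C(C(F)(F)F)[C:2]#[N+:6][S-:7].CS[CH:8]=[CH2:1]>>CS[C@H:8]1[C:2](C(=O)C(F)(F)F)=[N:6][S:7][CH2:1]1`. Take the left side atom by atom. In `O=C([C:2]#[N+:6][S-:7])C(F)(F)F`, C2 is triple-bonded to N6, N6 bears a formal positive charge, and S7, bonded to N6, bears a formal negative charge. C2 also carries a carbonyl group, and that carbonyl carbon carries the trifluoromethyl group. In `[CH2:1]=[CH:8]SC`, C8 is double-bonded to C1; C8 carries a sulfur with a methyl group on it, and C1 is a methylene end.

As drawn, from left to right, this step is a 1,3-dipolar cycloaddition of a nitrile sulfide to an alkene.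

Now the right side. The product `CS[C@@H:8]1[CH2:1][S:7][N:6]=[C:2]1C(=O)C(F)(F)F` holds a five-membered ring. Read round, that ring runs through C8, C2, N6, S7 and C1. C8 keeps the sulfur with its methyl group, and C2 keeps the carbonyl group. Two bonds form: C2-C8 and S7-C1. C2-N6 drops to a double bond, and C8-C1 drops to a single bond. The drawing names the bonds; heights and distances along the way remain to be checked.

Before a single figure is accepted, its terms have to be plain: the level is B3LYP-D3(BJ)/def2-SVP in the gas phase and the energies are given in electronic energy, unless something else is named; a barrier is counted from the complex of the two partners. Charges are IAO charges and bond orders are Wiberg bond orders in the IAO basis.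

So what stands between C2 and C8, and between S7 and C1, at a point on the climb? At 25% of the stretch of the path in which the bonds change the electronic energy at B3LYP-D3(BJ)/def2-SVP in the gas phase is 13.7 kcal/mol above the complex of the two partners, with C2-C8 at 2.35 Å (bond order 0.19), S7-C1 at 2.80 Å (0.17).

Where does the transition state lie? The transition state lies at 36% of the stretch of the path in which the bonds change.

How far have the bond changes come there, judged on their own? Judged by how far the bond changes have come at the transition state, 30% on average (under 40% early, over 60% late), the transition state is early; the per cent of the stretch says where it lies on the way, which is another measure.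

And how high is that saddle point? In the calculation the climb comes out as a barrier of 14.7 kcal/mol in electronic energy above the complex of the two partners at B3LYP-D3(BJ)/def2-SVP in the gas phase. Right beside it stands a barrier of 16.4 kcal/mol in electronic energy above the complex of the two partners at ωB97M-V/def2-TZVP//B3LYP-D3(BJ)/def2-SVP in the gas phase. The path runs in one stage.

Take C2 and C8 again, and S7 and C1: what separates each pair beyond the saddle point? At 75% of the stretch of the path in which the bonds change the electronic energy at B3LYP-D3(BJ)/def2-SVP in the gas phase is 6.3 kcal/mol below the complex of the two partners, with C2-C8 at 1.69 Å (bond order 0.86), S7-C1 at 2.41 Å (0.76).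

The point at 75% of that stretch is not the path's end: its energy stands 30.1 kcal/mol above the minimum at the product end of the path. The calculation gives a -36.4 kcal/mol reaction energy in electronic energy between the minima at the two ends of the path at B3LYP-D3(BJ)/def2-SVP in the gas phase. B3LYP-D3(BJ)/def2-SVP puts this step's reaction energy too high: on the same geometries ωB97M-V/def2-TZVP gives -48.5 kcal/mol.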